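I start with what the forecaster had in front of it: the structures, the bonds that change, the level, the medium and the question. It had no number of the calculation. It had no geometry of the transition state either. Here is the step as drawn: `N1(C)C[C@H]([C:5]([O:8][CH2:9][CH:3]=[CH2:4])=[CH:1]C1)C(c1ccccc1)c1ccccc1>>[C@H:1]1(CN(C)C[C@H]([C:5]1=[O:8])C(c1ccccc1)c1ccccc1)[CH2:4][CH:3]=[CH2:9]`.

In kind, the step is the Claisen rearrangement of an allyl enol ether.

I read the drawing myself. C4-C1 forms. C9-O8 breaks. C5-C1 turns into a single bond, and O8-C5 rises to a double bond, so the product has a ketone at C5. C4-C3 turns into a single bond, and C3-C9 rises to a double bond, so the product has a terminal alkene between C3 and C9. The drawn ring has six atoms, one of them a nitrogen with a methyl group. A ring carbon next to C5 bears a diphenylmethyl group.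

Now the forecast. The forecaster reasoned that forming the carbonyl group would drive the step. It expected an early and loose transition state, with bond breaking ahead of bond making. It thought the methylene next to C1 would keep the ring nitrogen out of conjugation, so the nitrogen should have little direct electronic effect. The forecaster judged that the alkyl substituent at C5 should help the transition state slightly. It expected the extra substitution at C1 to cost a little at the forming bond. These effects should roughly cancel or trim the barrier slightly against the unsubstituted parent. It expected C9-O8 to be stretched at the transition state, and it expected C4-C1 to be long there. It guessed one value for the barrier and one for each of these two lengths.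

I fix those guesses in mind and turn to the calculation.

A neural network potential named OrbMol v2 provided energies and structures. The scale is gas-phase electronic energy, from the path's first minimum.

I want the height first. The step has a barrier of 30.4 kcal/mol. The blind guess of 28.0 kcal/mol for the barrier proved 2.4 kcal/mol too low. The barrier is that of a single starting conformer.

Next comes a -16.9 kcal/mol reaction energy between the minima at either end.

Bond orders are my next stop. The Wiberg bond orders come from GFN2-xTB. For the two bonds that form and break, I have C4-C1 with a bond order of 0.36 in the transition structure and C9-O8 with a bond order of 0.46. In the enol ether part I find C5-C1 with a bond order of 1.43 and O8-C5 with a bond order of 1.37. The allyl part has C3-C9 with a bond order of 1.38 and C4-C3 with a bond order of 1.52.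

Now the lengths, one bond at a time. For the bond that breaks, I have a C9-O8 length of 1.43 Å at the path's start and C9-O8 measuring 1.87 Å in the transition structure. The guess of 1.95 Å for C9-O8 was 0.08 Å too long.

For the bond that forms, I have C4-C1 of length 1.54 Å at the path's product end and C4-C1 measuring 2.18 Å in the transition state. The forecast of 2.30 Å for C4-C1 lay 0.12 Å too long. The potential was trained to match ωB97M-V in def2-TZVPD. The energy of the saddle point was lowered by three tenths of a kcal/mol, a correction fitted to DFT on like steps.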